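We begin with what the forecaster could see: the two structures, the bonds that change, the level, the medium and the question put to it. It could see no number from the calculation, and we should keep that in mind as we go. So let us draw what it had in front of it: `CC(=O)/[CH:6]=[N+:1](\C)[CH2-:3].CNC(=O)[CH:2]=[CH2:9]>>CNC(=O)[C@H:2]1[C@H:6](C(C)=O)[N:1](C)[CH2:3][CH2:9]1`. The step drawn here, read from left to right, is a 1,3-dipolar cycloaddition of an azomethine ylide to an alkene. To keep the names straight on the board, partner A is `[CH2-:3]/[N+:1](C)=[CH:6]/C(C)=O`, which bears N1, C3 and C6, and partner B is `[CH2:9]=[CH:2]C(=O)NC`, which bears C2 and C9.

Now we read the drawing. On the left, C3 is a methylene end with a formal negative charge. N1 carries the formal positive charge and a methyl group. C6 is double-bonded to N1 and carries an acetyl group. On the alkene, C2 bears the methylcarbamoyl group and C9 is the terminal methylene. Two bonds form, C6-C2 and C3-C9. The double bonds C2-C9 and N1-C6 each drop to a single bond. The drawn product holds a five-membered ring with one nitrogen in it.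

Let us retrace the forecaster's path from there. The forecaster reasoned that C3, bearing only hydrogens, should be the most nucleophilic site. It reasoned that the terminal carbon C9 should be the most electrophilic site. The forecaster expected C3-C9 to be the shorter contact at the transition state. It thought C6-C2 would stay longer, with the acetyl group on C6 and the amide group on C2 retarding that contact. For the energy, the forecaster reasoned that an azomethine ylide would be a reactive dipole with a small frontier-orbital gap toward partner B. It expected the acetyl group to stabilise the dipole and to add slightly to the barrier. It reasoned that making two new single bonds should release a good deal of energy, and that the partial bonds should still be long at the saddle point. So the forecaster concluded that the transition state would be early.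

Now we go to the calculation, and we start with geometry. The saddle point we are looking at is the exo transition state, and it has a single imaginary frequency of 269i cm-1. How long is the contact between the substituted carbons? The optimised structure has C6-C2 at 2.67 Å at the transition state. The forecast of 2.60 Å for C6-C2 is 0.07 Å shorter than the calculated value and counts as a hit. And the contact between the two methylene ends? Here the structure has C3-C9 at 2.26 Å. The forecast of 2.20 Å for C3-C9 is 0.06 Å shorter than the calculated value and counts as a hit. For scale, the finished ring has C6-C2 at 1.56 Å at the product end of the path and C3-C9 at 1.55 Å.

Before any energy goes on the board, note that what follows is electronic energy at PBE0-D3(BJ)/def2-TZVP on geometries from B3LYP-D3(BJ)/def2-SVP in the gas phase, with each barrier counted from the separated molecules, wherever nothing else is named. Across the whole step we write down a -62.4 kcal/mol reaction energy at PBE0-D3(BJ)/def2-TZVP//B3LYP-D3(BJ)/def2-SVP in the gas phase, in electronic energy, between the separate, relaxed molecules of the two sides. What do the partners pay to reach the saddle point? The calculation asks 5.8 kcal/mol of electronic energy to distort partner A into its transition-state shape at B3LYP-D3(BJ)/def2-SVP in the gas phase. The other partner needs 4.5 kcal/mol of electronic energy to distort partner B into its transition-state shape at B3LYP-D3(BJ)/def2-SVP in the gas phase. Against these costs we set an electronic interaction energy of -19.1 kcal/mol between the two distorted partners at the transition state at B3LYP-D3(BJ)/def2-SVP in the gas phase.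

How high is the climb? Two figures belong on the board. Counted from the complex, we have a barrier of 1.9 kcal/mol at PBE0-D3(BJ)/def2-TZVP//B3LYP-D3(BJ)/def2-SVP in the gas phase, in electronic energy, above the complex of the two partners. The second figure for this saddle point is a barrier of -6.5 kcal/mol at PBE0-D3(BJ)/def2-TZVP//B3LYP-D3(BJ)/def2-SVP in the gas phase, in electronic energy, above the separated molecules. As to that barrier, the blind forecast of 8.0 kcal/mol for the barrier in electronic energy above the separated molecules at PBE0-D3(BJ)/def2-TZVP//B3LYP-D3(BJ)/def2-SVP in the gas phase lies 14.5 kcal/mol over the calculated value. The separated molecules first bind to a complex that lies 8.4 kcal/mol below them; the saddle point lies above that complex and below the separated molecules: hence the minus sign.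

That leaves the electrons, and here bond orders are Wiberg bond orders in the IAO basis and charges are IAO charges, at B3LYP-D3(BJ)/def2-SVP. On the frontier orbitals, the gap from the HOMO of partner A to the LUMO of partner B at B3LYP-D3(BJ)/def2-SVP, 4.2 eV, is smaller than the gap from the HOMO of partner B to the LUMO of partner A at B3LYP-D3(BJ)/def2-SVP, 5.4 eV. Where does the charge go? In the calculation, partner A has given up 0.14 e of charge at the transition state, and partner B has taken up 0.14 e of charge at the transition state. For the bonds being made, the saddle point has a bond order of 0.16 for C6-C2 at the transition state and a bond order of 0.32 for C3-C9. Beside them on the board we write a bond order of 1.60 for C2-C9 and a bond order of 1.37 for C3-N1. How far have the new bonds come? We can put it bond by bond: C6-C2 has covered 14% of the way to its product bond order, and C3-C9 has covered 29% of the way to its product bond order. Across the pair, on average the two forming bonds stand at 21% of their change in bond order. On the look of the saddle point, the blind forecast that the transition state would be early holds: this is an early transition state.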